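`O=[c:6]1[o:4][n:3][c:5](-[c:2]2ccc(C3CC3)s2)[o:8]1`

A: C2-N3 has to form and C2-C5, N3-O4 and C6-O8 have to break in `O=[c:6]1[o:4][n:3][c:5](-[c:2]2ccc(C3CC3)s2)[o:8]1>>O=[C:6]=[O:4].c1c[c:2]([N:3]=[C:5]=[O:8])sc1C1CC1`. As drawn, from left to right, this step is a loss of carbon dioxide from a dioxazolone to an isocyanate (the Lossen type).

B: Walk me round the ring before we go on.

A: The ring of `O=[c:6]1[o:4][n:3][c:5](-[c:2]2ccc(C3CC3)s2)[o:8]1` has five atoms. Going round it, we meet C6, O4, N3, C5 and O8, and O8 is bonded back to C6. C6 carries the carbonyl oxygen outside the ring. C5 carries the thiophene ring through C2, and that thiophene ring carries a cyclopropyl group on its other carbon next to sulfur.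

B: What do the two products take from it?

A: `O=[C:6]=[O:4]` contains C6, O4 and the carbonyl oxygen. `[O:8]=[C:5]=[N:3][c:2]1ccc(C2CC2)s1` contains the rest: N3 is bonded to C2 and to C5, and C5 is bonded to O8.

B: So C2 has to part from C5 and bond to N3, and N3 parts from O4 and O8 parts from C6. What convention do the energies and bond orders follow?

A: Here the level is B3LYP-D3(BJ)/def2-SVP in the gas phase, energies are told in electronic energy and a barrier is measured from the minimum at the reactant end of the path, save where something else is named. The bond orders are of Wiberg's kind, in the IAO basis.

B: Then take C2 and N3, and the ring bonds N3-O4 and C6-O8.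

A: For those atoms, 1% into the stretch of the path in which the bonds change, the electronic energy at B3LYP-D3(BJ)/def2-SVP in the gas phase stands at 9.8 kcal/mol above the minimum at the reactant end of the path; C2-N3 is 2.37 Å long (bond order 0.02), C2-C5 is 1.48 Å long (1.03), N3-O4 is 1.48 Å long (0.94), C6-O8 is 1.48 Å long (0.87).

B: Where does the transition state lie?

A: The transition state comes at 31% of the stretch of the path in which the bonds change. Judged by how far the bond changes have come at the transition state, 44% on average (under 40% early, over 60% late), the transition state is central; the per cent of the stretch says where it lies on the way, which is another measure.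

B: How high is the climb to it?

A: The climb comes out as a 39.4 kcal/mol barrier at B3LYP-D3(BJ)/def2-SVP in the gas phase, in electronic energy, above the minimum at the reactant end of the path. Beside it stands a 43.3 kcal/mol barrier at ωB97M-V/def2-TZVP//B3LYP-D3(BJ)/def2-SVP in the gas phase, in electronic energy, above the minimum at the reactant end of the path.

B: At the transition state, which bonds have come further?

A: N3-O4 is further along than C2-N3 at the transition state, and C6-O8 is further along than C2-N3 at the transition state. In the pair that shares C2, C2-C5 and C2-N3 are about equally far along at the transition state.

B: Along the whole path, do the bonds change together or one after the other?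

A: Along the path C6-O8 and N3-O4 change together, and along the path C2-N3 lags behind N3-O4. Along the path C2-C5 lags behind N3-O4. The path runs in one stage.

B: How do the four bonds compare, one by one?

A: C6-O8 has made half of its change by 20% of the stretch of the path in which the bonds change, and N3-O4 has made half of its change by 24% of that stretch. For the two bonds at C2, C2-N3 has made half of its change by 54% of that stretch, and C2-C5 has made half of its change by 65% of that stretch.

B: And C2, N3 and C5 at the close of the stretch?

A: 98% into the stretch of the path in which the bonds change, the electronic energy at B3LYP-D3(BJ)/def2-SVP in the gas phase stands at 13.5 kcal/mol below the minimum at the reactant end of the path; C2-N3 is 1.43 Å long (bond order 0.95), C2-C5 is 2.04 Å long (0.09), N3-O4 is 2.75 Å long (0.00), C6-O8 is 2.57 Å long (0.01). At 98% of that stretch the path is not yet at its end: the energy there lies 29.4 kcal/mol above the minimum at the product end of the path. The calculation gives a -42.9 kcal/mol reaction energy at B3LYP-D3(BJ)/def2-SVP in the gas phase, in electronic energy, between the minima at the two ends of the path.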